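In `[CH:8]#[N+:9][S-:6].C[C:2](C)=[CH:7]c1ccc(Cl)cc1>>C[C:2]1(C)[S:6][N:9]=[CH:8][C@H:7]1c1ccc(Cl)cc1` the groups at the reacting atoms can be read straight off the drawing. C2 carries two methyl groups and no hydrogen. Its double-bond partner C7 carries one hydrogen and a phenyl ring with chlorine at the para position. In the other molecule, `[CH:8]#[N+:9][S-:6]`, C8 carries one hydrogen beside its triple bond to N9. N9 carries a formal positive charge and is joined to S6, which carries a formal negative charge and has no other substituent. As drawn, from left to right, this step is a 1,3-dipolar cycloaddition of a nitrile sulfide to an alkene.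

Which ends of the two molecules meet? The terminal atoms of the three-atom chain are C8 and S6, and the alkene offers C7 and C2. As drawn, C8 pairs with C7 and S6 pairs with C2. The carbon of the chain meets the aryl-bearing carbon of the alkene, and sulfur meets the carbon with the two methyl groups.

Which bonds are new? Two bonds form: C8-C7 and S6-C2. N9 takes no new partner.

What becomes of the bonds already there? C8-N9 drops to a double bond, and C7-C2 drops to a single bond. The nitrogen-sulfur link is drawn single on both sides.

What does the product hold that the reactants lack? The product `C[C:2]1(C)[S:6][N:9]=[CH:8][C@H:7]1c1ccc(Cl)cc1` is a neutral five-membered ring of C2, S6, N9, C8 and C7. C2 now bears sulfur beside its two methyl groups, and C7 is a stereocentre drawn in one configuration, bearing its hydrogen and the chlorophenyl ring. C8 keeps its hydrogen.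

Geometries from B3LYP-D3(BJ)/def2-SVP; on them electronic energies in the gas phase, barriers from the separated molecules.

The barrier of this step: 5.2 kcal/mol at B3LYP-D3(BJ)/def2-SVP; 10.1 kcal/mol at ωB97M-V/def2-TZVP; the move, +4.9 kcal/mol.

Of its class 453 steps are computed alike: for them that move has a median of +5.1 kcal/mol, and eight of ten lie between +4.1 kcal/mol and +6.2 kcal/mol: this step lies inside that span.

In eight of ten or more of these steps the class's median, added to the barrier at B3LYP-D3(BJ)/def2-SVP, gave the barrier at ωB97M-V/def2-TZVP to within 1.1 kcal/mol: on a next step of the class computed alike allow for that much.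

For this step the sum is 10.3 kcal/mol and the barrier at ωB97M-V/def2-TZVP 10.1 kcal/mol: 0.2 kcal/mol apart, within the allowance.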